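The bonds to be made in `C/[CH:2]=[CH:7]/[CH:9]=[CH2:4].O=C1OCC[C:5]1=[CH2:1]>>C[C@@H:2]1[CH:7]=[CH:9][CH2:4][C@:5]2(CCOC2=O)[CH2:1]1` are two: C4-C5 forms and C2-C1 forms. No bond breaks outright, yet the drawing still demands a reshuffle. C4-C9 drops to a single bond, C7-C2 drops to a single bond, C5-C1 drops to a single bond, and C9-C7 rises to a double bond. The reacting atoms form a ring of six atoms at the transition state in each of the four members. The new carbocycle shares C5 with the five-membered ring of the dienophile `[CH2:1]=[C:5]1CCOC1=O`, and that ring carries its carbonyl group next to C5.

What, then, has to be known about the differences? The dienophile is the same throughout, and the one thing that varies is the group on C2. The methyl member has the diene `[CH2:4]=[CH:9]/[CH:7]=[CH:2]/C`, the nitro member has `[CH2:4]=[CH:9]/[CH:7]=[CH:2]/[N+](=O)[O-]`, the bromo member has `[CH2:4]=[CH:9]/[CH:7]=[CH:2]/Br`, and the chloro member has `[CH2:4]=[CH:9]/[CH:7]=[CH:2]/Cl`. C2 is an end of the diene and takes up the new bond to C1, so the change sits directly on a reacting atom. C4, the other end of the diene, is a plain methylene end in all four.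

As drawn, the members fall into three groups. The bromo and chloro members each place a halogen on C2. The methyl member joins its group to C2 through carbon. The nitro member joins its group through a nitrogen with a formal positive charge, and one of the oxygens on that nitrogen bears a formal negative charge.

Does this grouping show up in the barriers at all? Do the two halogen members stand side by side, and does the charged nitrogen set the nitro member apart? Nothing can be said until an energy has a definition, and here it is: what follows is electronic energy at ωB97M-V/def2-TZVP on geometries from B3LYP-D3(BJ)/def2-SVP in the gas phase, with each barrier counted from the separated molecules, wherever nothing else is named. In rising order of the barrier in electronic energy above the separated molecules at ωB97M-V/def2-TZVP//B3LYP-D3(BJ)/def2-SVP in the gas phase: the nitro member, 17.2 kcal/mol, and the methyl member, 17.4 kcal/mol, and the bromo member, 17.6 kcal/mol, and the chloro member, 17.7 kcal/mol, about the same. The width of that list comes out as a range of 0.5 kcal/mol between the lowest and the highest value of the barrier in electronic energy above the separated molecules at ωB97M-V/def2-TZVP//B3LYP-D3(BJ)/def2-SVP in the gas phase in the series.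

A careful reader now asks which other quantity changes from member to member, taking one at a time. Begin with the reaction energy: how far below the separate reactants do the products lie? The calculation reaches a reaction energy of -45.1 kcal/mol in electronic energy between the separate, relaxed molecules of the two sides at ωB97M-V/def2-TZVP//B3LYP-D3(BJ)/def2-SVP in the gas phase for the methyl member. Beside it stands a reaction energy of -48.5 kcal/mol in electronic energy between the separate, relaxed molecules of the two sides at ωB97M-V/def2-TZVP//B3LYP-D3(BJ)/def2-SVP in the gas phase for the nitro member. Next comes a reaction energy of -49.9 kcal/mol in electronic energy between the separate, relaxed molecules of the two sides at ωB97M-V/def2-TZVP//B3LYP-D3(BJ)/def2-SVP in the gas phase for the bromo member. The remaining case has a reaction energy of -49.1 kcal/mol in electronic energy between the separate, relaxed molecules of the two sides at ωB97M-V/def2-TZVP//B3LYP-D3(BJ)/def2-SVP in the gas phase for the chloro member.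

Now the geometry of the saddle point. Which of the two new bonds is the shorter there, and does the group on C2 alter the answer? C4-C5 at the transition state of the methyl member, 2.42 Å, is longer than C2-C1, 2.12 Å. C4-C5 at the transition state of the nitro member, 2.40 Å, is longer than C2-C1, 2.14 Å. C4-C5 at the transition state of the bromo member, 2.41 Å, is longer than C2-C1, 2.14 Å. C2-C1 at the transition state of the chloro member, 2.13 Å, is shorter than C4-C5, 2.40 Å.

Lengths place the atoms, and how far the bonding has come is a separate question, one that needs its own definition: bond orders are Wiberg bond orders in the IAO basis, at B3LYP-D3(BJ)/def2-SVP. Take one member from the carbon-bound side and one from the halogen pair. The two forming bonds have made 35% of their change in bond order on average at the transition state of the methyl member. The two forming bonds have made 35% of their change in bond order on average at the transition state of the chloro member. Where does that put the saddle point on the path? The transition state is early in all four members.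

One question remains: how evenly do the two forming bonds change? The optimised structures give a synchronicity of 0.80 at the transition state of the methyl member, alongside a synchronicity of 0.84 at the transition state of the nitro member. The two halogen members come in at a synchronicity of 0.82 at the transition state of the bromo member and a synchronicity of 0.82 at the transition state of the chloro member.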